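The question is how high the barrier of `C1CC1[N+:7](=[CH2:2])[O-:9].Fc1c(F)c(F)c([C:5]#[CH:1])c(F)c1F>>Fc1c(F)c(F)c([C:5]2=[CH:1][CH2:2][N:7](C3CC3)[O:9]2)c(F)c1F` stands at each level of theory, and how far the values differ from one level to the next.

The nitrone carries a methylene end, C2, on N7. N7 also bears O9 and a cyclopropyl group, with a formal positive charge on N7 and a formal negative charge on O9. The alkyne has a hydrogen on C1 and a pentafluorophenyl group on C5. In the drawn product, C2-C1 forms and O9-C5 forms. A ring closes through C5, C1, C2, N7 and O9, with the pentafluorophenyl group on C5 and the cyclopropyl group on N7. C2-N7 drops to a single bond, and C1-C5 is a double bond in the product. As drawn, from left to right, this step is a 1,3-dipolar cycloaddition of a nitrone to an alkyne.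

At the saddle point of this step the reacting atoms form a ring of five atoms. That saddle point and the minima on both sides were optimised at B3LYP-D3(BJ)/def2-SVP, and every other level here is a single point on those structures. How high is the barrier at the level of the optimisation, and what is the reaction energy? What stands there once the basis set changes? And what do the two remaining levels give?

Unless the sentence names something else, read every energy as electronic energy at B3LYP-D3(BJ)/def2-SVP in the gas phase and every barrier as measured from the separated molecules. The level of the optimisation gives a 4.5 kcal/mol barrier at B3LYP-D3(BJ)/def2-SVP in the gas phase, in electronic energy, above the separated molecules. For the step as a whole the calculation finds a reaction energy of -49.7 kcal/mol at B3LYP-D3(BJ)/def2-SVP in the gas phase, in electronic energy, between the separate, relaxed molecules of the two sides.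

The basis set changes in the next single point, and the saddle point then has a 3.8 kcal/mol barrier at B3LYP-D3(BJ)/6-31G(d)//B3LYP-D3(BJ)/def2-SVP in the gas phase, in electronic energy, above the separated molecules. The two sides of the step stand apart by a reaction energy of -52.0 kcal/mol at B3LYP-D3(BJ)/6-31G(d)//B3LYP-D3(BJ)/def2-SVP in the gas phase, in electronic energy, between the separate, relaxed molecules of the two sides. In electronic energy in the gas phase, the change from B3LYP-D3(BJ)/def2-SVP to B3LYP-D3(BJ)/6-31G(d)//B3LYP-D3(BJ)/def2-SVP moves the barrier, counted from the separated molecules, by 0.7 kcal/mol: the two values count as about the same.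

The next level changes both functional and basis set. On the same structures the saddle point comes out with a 7.5 kcal/mol barrier at PBE0-D3(BJ)/def2-TZVP//B3LYP-D3(BJ)/def2-SVP in the gas phase, in electronic energy, above the separated molecules. The step as a whole has a reaction energy of -52.0 kcal/mol at PBE0-D3(BJ)/def2-TZVP//B3LYP-D3(BJ)/def2-SVP in the gas phase, in electronic energy, between the separate, relaxed molecules of the two sides. In electronic energy in the gas phase, the change from B3LYP-D3(BJ)/def2-SVP to PBE0-D3(BJ)/def2-TZVP//B3LYP-D3(BJ)/def2-SVP raises the barrier, counted from the separated molecules, by 3.0 kcal/mol.

The remaining level keeps the basis set of the optimisation and changes the functional alone. Its single point on the saddle point yields a 7.6 kcal/mol barrier at ωB97X-D/def2-SVP//B3LYP-D3(BJ)/def2-SVP in the gas phase, in electronic energy, above the separated molecules. Between the two sides it yields a reaction energy of -55.3 kcal/mol at ωB97X-D/def2-SVP//B3LYP-D3(BJ)/def2-SVP in the gas phase, in electronic energy, between the separate, relaxed molecules of the two sides. In electronic energy in the gas phase, the change from B3LYP-D3(BJ)/def2-SVP to ωB97X-D/def2-SVP//B3LYP-D3(BJ)/def2-SVP raises the barrier, counted from the separated molecules, by 3.1 kcal/mol.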